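`C[N-:5][N+:4]#[C:7]c1ccc(F)cc1.Br[C:2]#[CH:3]`

The bonds to make are C7-C2 and N5-C3, and both can be read from the reaction as drawn: `C[N-:5][N+:4]#[C:7]c1ccc(F)cc1.Br[C:2]#[CH:3]>>C[n:5]1[n:4][c:7](-c2ccc(F)cc2)[c:2](Br)[cH:3]1`. The step drawn here, read from left to right, is a 1,3-dipolar cycloaddition of a nitrile imine to an alkyne.

The first partner, `C[N-:5][N+:4]#[C:7]c1ccc(F)cc1`, is the nitrile imine: a chain of N5, N4 and C7, with a formal negative charge on N5, a formal positive charge on N4 and a triple bond between N4 and C7. A methyl group sits on N5, and a para-fluorophenyl group sits on C7. The second partner, `[CH:3]#[C:2]Br`, is a small alkyne with a triple bond between C2 and C3; C2 carries the bromine and C3 carries a hydrogen. The product, `C[n:5]1[cH:3][c:2](Br)[c:7](-c2ccc(F)cc2)[n:4]1`, is one molecule, a pyrazole, with a five-membered ring of two nitrogens and three carbons. In that ring the para-fluorophenyl group and the bromine stand on neighbouring carbons, and the nitrogen with the methyl group is the neighbour of the carbon with the hydrogen. C7-N4 is drawn as a triple bond on the left and as a ring bond on the right, and C2-C3 is drawn the same way. Both triple bonds are gone from the product side. The formal charges on N5 and N4 are gone as well.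

Both reaction energies are differences between the separate, relaxed molecules of the two sides, product side less reactant side; a single level serves throughout, B3LYP-D3(BJ)/def2-SVP in the gas phase, for geometries and harmonic frequencies too; the class is one in which two molecules become one. This step has an electronic reaction energy of -116.2 kcal/mol; with zero-point energy it stands at -110.6 kcal/mol: a correction of +5.6 kcal/mol. The correction is a change in zero-point energy, the energy that every vibration keeps even at absolute zero: two molecules end as one, so free motion has turned into further vibrations, and the product side holds more zero-point energy. Over all 22,029 computed steps in which two molecules become one, whatever their class, none larger than 28 non-hydrogen atoms, the corrections have their median at +4.5 kcal/mol; +3.4 kcal/mol to +5.6 kcal/mol holds four in five; where no class is known, add 4.5 kcal/mol to the electronic reaction energy and keep a margin of 1.1 kcal/mol. That count is mostly of cycloadditions, though, and a whole class of any kind can lie outside its margin. Counting this class alone, 384 steps give a median correction of +5.8 kcal/mol, four in five between +5.3 kcal/mol and +7.0 kcal/mol; this step's own correction lies inside that range. The reaction energy with zero-point energy of a further step of this class is estimated by its electronic reaction energy plus 5.8 kcal/mol, the margin being 1.2 kcal/mol (how far that range reaches from its median); it is the correction's spread that the margin measures: how accurate the reaction energy is at this level is another matter. For this step the count of molecules alone leads to -111.7 kcal/mol, the calculation to -110.6 kcal/mol: a gap of 1.1 kcal/mol, inside the count's margin of 1.1 kcal/mol. The class's rule on this step: -116.2 kcal/mol plus 5.8 kcal/mol gives -110.4 kcal/mol, 0.2 kcal/mol from the computed -110.6 kcal/mol, inside the class's margin of 1.2 kcal/mol; here the class's rule comes nearer.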